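The forecaster could see the structures of the step and the bonds that change in it, and it could see no number from any calculation. With labels on the reacting atoms, the step is drawn as `COC(=O)[c:8]1[n:6][n:7][cH:11][n:2][n:1]1.CO[C:5]#[C:10]C>>COC(=O)[C@:8]12[N:6]=[N:7][C@H:11]([N:2]=[N:1]1)[C:10](C)=[C:5]2OC`.

The step drawn here, read from left to right, is a Diels-Alder reaction of an azine with an alkyne.

Partner A is `COC(=O)[c:8]1[n:6][n:7][cH:11][n:2][n:1]1`, which bears N1, N2, N6, N7, C8 and C11, and partner B is `C[C:10]#[C:5]OC`, which bears C5 and C10. Partner A is a ring of six atoms, four of them nitrogen. C8 and C11 are its two carbons, and they face each other across the ring. The ester group stands on C8 and a hydrogen on C11. In partner B the methoxy group stands on C5 and a methyl group on C10. Two bonds form in the drawing, C8-C5 and C11-C10.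

Which of these two contacts should be the shorter at the saddle point? The forecaster reasoned that the methoxy oxygen would push charge onto C10 and that C5 would be the less nucleophilic end. It thought that both ring carbons would be electrophilic and, mistakenly, that the ester group would make C8 somewhat more so, when such a π acceptor in fact makes the far carbon, C11, the more electrophilic one. The nucleophilic C10 would meet the unsubstituted C11, and the forecaster judged that this contact should have the better orbital match. C5 would meet C8 with the ester and methoxy groups side by side, and it reasoned that this pairing should be the poorer one. The forecaster concluded that C11-C10 should be clearly the more advanced bond and that C8-C5 should stay behind at a noticeably longer distance.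

Where on the path should the saddle point stand? The forecaster reasoned that making two new bonds from a triple bond and a ring should release a great deal of energy. It concluded that the transition state should be early and that the forming bonds should still be long there.

How high should the climb be? The forecaster reasoned that the frontier-orbital gap would be small and that the ester group would narrow it further. It also judged that the alkyne would be somewhat stiff and that this should add to the barrier.

Now the calculation, and first the two contacts. The optimised saddle point has C8-C5 measuring 2.57 Å at the transition state. The forecast of 2.48 Å for C8-C5 turned out 0.09 Å too short, which counts as a hit. On the other side of the ring the structure shows C11-C10 measuring 1.98 Å. The forecast of 2.18 Å for C11-C10 turned out 0.20 Å too long. For scale, the path ends with C8-C5 measuring 1.51 Å at the product end of the path and C11-C10 measuring 1.49 Å.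

What do the electrons say at the saddle point? A word on terms: by bond order is meant the Wiberg bond order in the IAO basis, by charge the IAO charge, at B3LYP-D3(BJ)/def2-SVP. The two new contacts carry a bond order of 0.15 for C8-C5 at the transition state and a bond order of 0.44 for C11-C10. In the ring, the two nitrogen pairs stand at a bond order of 1.57 for N1-N2 and a bond order of 1.58 for N6-N7. The former triple bond shows a bond order of 2.25 for C5-C10. C8-C5 stands at 15% of its change in bond order, and C11-C10 stands at 43% of its change in bond order. The two forming bonds have made 29% of their change in bond order on average. The blind forecast that the transition state would be early holds: the saddle point is early. The path has a single stage.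

How much charge has crossed between the partners by then? Partner A has taken up 0.26 e of charge at the transition state, and partner B has given up 0.26 e of charge at the transition state.

What remains is the height of the climb. Unless the sentence names something else, read every energy as electronic energy at ωB97M-V/def2-TZVP on geometries from B3LYP-D3(BJ)/def2-SVP in the gas phase and every barrier as measured from the complex of the two partners. The step as a whole comes with a reaction energy of -39.0 kcal/mol in electronic energy between the minima at the two ends of the path at ωB97M-V/def2-TZVP//B3LYP-D3(BJ)/def2-SVP in the gas phase. On the way up, the electronic distortion energy of partner B at B3LYP-D3(BJ)/def2-SVP in the gas phase, 13.3 kcal/mol, is smaller than that of partner A, 19.7 kcal/mol. The saddle point also holds an electronic interaction energy of -26.9 kcal/mol between the two distorted partners at the transition state at B3LYP-D3(BJ)/def2-SVP in the gas phase. Keeping the structures of the saddle point and of the minima on both sides as B3LYP-D3(BJ)/def2-SVP gave them, the barrier in electronic energy above the complex of the two partners in the gas phase is 17.7 kcal/mol at B3LYP-D3(BJ)/def2-SVP, 18.0 kcal/mol at B3LYP-D3(BJ)/def2-TZVP, 19.8 kcal/mol at M06-2X/6-31G(d), 21.1 kcal/mol at ωB97X-D/def2-SVP and 21.0 kcal/mol at ωB97M-V/def2-TZVP. The blind forecast of 17.0 kcal/mol for the barrier in electronic energy above the complex of the two partners at ωB97M-V/def2-TZVP//B3LYP-D3(BJ)/def2-SVP in the gas phase turned out 4.0 kcal/mol too low.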